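Here is a ring with an aryl group on one carbon and two carbonyl groups next to each other: `Fc1ccccc1-c1cccc([C:1]2=[CH:9][C:2](=[O:5])[C:6](=[O:7])[O:10]2)c1>>Fc1ccccc1-c1cccc([C:1]([CH:9]=[C:2]=[O:5])=[O:10])c1.[C-:6]#[O+:7]`. As drawn, from left to right, this step is a loss of carbon monoxide from a furan-2,3-dione to an alpha-oxoketene.

The ring has five atoms: C1, C9, C2, C6 and the ring oxygen O10. C1 carries the aryl group, a benzene ring with a second benzene ring at its meta position, and that second ring has a fluorine ortho to the link between the two. Neither benzene ring has a bond on the list of changes. C1 is also bonded to O10 and double-bonded to C9. C9 carries the only hydrogen on the five-membered ring. C2 is a ketone carbon with O5 as its oxygen, and it stands between C9 and C6. C6 is a carbonyl carbon with O7 as its oxygen. It is joined to C2 on one side and to O10 on the other, which gives the ring an ester link, and the ketone and ester carbonyl groups are bonded directly to each other.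

One molecule stands on the left of the arrow and two on the right. C6 is tied into the ring by exactly two bonds, and both break: O10-C6 and C6-C2. C6 leaves with O7, and C6-O7 rises to a triple bond in carbon monoxide. O10 stays on C1, and O10-C1 rises to a double bond. C9-C1 drops to a single bond. C2-C9 rises to a double bond. The ring is gone, and the product is an open chain: C1 is now a ketone carbon that bears the aryl group, and it is joined to C9, which keeps its hydrogen and starts the ketene unit of C9, C2 and O5.

B3LYP-D3(BJ)/def2-SVP for energies, geometries and harmonic frequencies alike, an ideal gas at 298.15 K and 1 atm; in this class one molecule passes through the saddle point, and barriers count from the reactant at its lowest located minimum. Added here are the changes in zero-point energy and thermal enthalpy and the entropy term, which is minus the temperature times the change in entropy. In electronic energy 28.5 kcal/mol, in free energy 24.2 kcal/mol: this reaction's correction comes to -4.3 kcal/mol. The entropy term alone comes to -2.2 kcal/mol: a single molecule keeps its translation and nearly all its rotation on the way to the saddle point. Four in five of 313 counted reactions of the class show a correction from -4.5 kcal/mol to -3.2 kcal/mol, median -4.0 kcal/mol; here it lies inside that range. A margin of 0.8 kcal/mol around the electronic barrier less 4.0 kcal/mol took in at least four in five of these reactions: keep it for a further reaction. 28.5 kcal/mol less 4.0 kcal/mol leaves 24.5 kcal/mol; computed: 24.2 kcal/mol; the gap, 0.3 kcal/mol, lies inside the margin.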